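The forecaster thought at once of a group walking from one carbon to its neighbour. In `C=[C:3]=[C:9]([NH2:8])[C:5](=C)C` the isopropenyl carbon C5 is attached to C9, the allene end that also carries the amino nitrogen N8, and C3 is the central carbon of the allene. In `C=[C:5](C)[C:3](=C)[C-:9]=[NH2+:8]` the same isopropenyl group stands on C3, and C9 is drawn with a negative charge next to a positively charged N8. Read off the drawings, C5-C3 forms and C9-C5 breaks, and the whole step is `C=[C:3]=[C:9]([C:5](=C)C)[NH2:8]>>C=[C:3]([C-:9]=[NH2+:8])[C:5](=C)C`.

What would the passage look like? The forecaster pictured a bridged arrangement in which C5 would hang between C9 and C3. It reasoned that an alkenyl group should cross such a bridge more readily than an alkyl group would. It also argued that the bridging should still be costly.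

Where on the way would the top lie? The forecaster judged that the product should lie well above the reactant, since a pi bond would formally be given up. From that it concluded that the transition state should look like the product. The migrating group was expected to have largely arrived at C3, and the old bond to C9 was expected to be mostly cleaved. The forming bond was therefore guessed to be the shorter of the two, and the barrier was expected to lie somewhat above the energy cost of the reaction.

Now to the optimised saddle point, beginning with its geometry. Of the labelled atoms, C3, C5 and C9 form a three-membered ring there, with N8 outside it. The bond that closes starts the account: the calculation finds a C5-C3 distance of 1.75 Å at the transition state, against a C5-C3 distance of 1.49 Å at the product end of the path. On this length, the blind forecast of 1.80 Å for C5-C3 at the transition state came out 0.05 Å too long, which counts as a hit.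

The bond that opens comes next. It has a C9-C5 distance of 1.49 Å at the reactant end of the path, and the saddle point shows a C9-C5 distance of 1.73 Å at the transition state. The forecast of 2.05 Å for C9-C5 came out 0.32 Å too long. Set side by side, C5-C3 at the transition state, 1.75 Å, and C9-C5, 1.73 Å, are about the same.

How far have the bonds come in electronic terms? A convention is needed for that: the charges are IAO charges and the bond orders are of Wiberg's kind, in the IAO basis, at B3LYP-D3(BJ)/def2-SVP. The ring at the saddle point carries a C5-C3 bond order of 0.56 at the transition state and a C9-C5 bond order of 0.60. Around it stand a C9-N8 bond order of 1.26 and a C9-C3 bond order of 1.46. Counted as progress, C5-C3 has made 55% of its change in bond order, and C9-C5 has made 41% of its change in bond order. Further, on average the two forming and breaking bonds stand at 48% of their change in bond order, with a synchronicity of 0.86 at the transition state, and the path runs in one stage. As to the place of the top along the way, the blind forecast that the transition state would be late does not hold: the saddle point is central.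

Does charge gather on the atoms of the ring? The carbon that keeps the nitrogen goes from C9 with a charge of 0.07 e at the reactant end of the path to C9 with a charge of -0.07 e at the transition state. The central allene carbon goes from C3 with a charge of -0.06 e at the reactant end of the path to C3 with a charge of 0.04 e at the transition state.

How high is the climb? For the energies, the level is ωB97M-V/def2-TZVP//B3LYP-D3(BJ)/def2-SVP in the gas phase and the energies are given in electronic energy, unless something else is named; a barrier is counted from the minimum at the reactant end of the path. The two ends of the path are separated by a reaction energy in electronic energy between the minima at the two ends of the path at ωB97M-V/def2-TZVP//B3LYP-D3(BJ)/def2-SVP in the gas phase that comes to 16.9 kcal/mol. Two other functionals are heard beforehand, one with a barrier of 57.2 kcal/mol in electronic energy above the minimum at the reactant end of the path at B3LYP-D3(BJ)/def2-SVP in the gas phase. The other yields a barrier of 58.4 kcal/mol in electronic energy above the minimum at the reactant end of the path at M06-2X/def2-TZVP//B3LYP-D3(BJ)/def2-SVP in the gas phase. The reference treatment arrives at a barrier of 59.1 kcal/mol in electronic energy above the minimum at the reactant end of the path at ωB97M-V/def2-TZVP//B3LYP-D3(BJ)/def2-SVP in the gas phase. The blind forecast of 45.0 kcal/mol for the barrier in electronic energy above the minimum at the reactant end of the path at ωB97M-V/def2-TZVP//B3LYP-D3(BJ)/def2-SVP in the gas phase came out 14.1 kcal/mol too low.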